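A: Take `O=[c:6]1[o:3][n:9][c:4](-[c:2]2ccccc2F)[o:7]1>>O=[C:6]=[O:3].Fc1cccc[c:2]1[N:9]=[C:4]=[O:7]`: C2-N9 forms, while C2-C4, N9-O3 and C6-O7 break.

A: As drawn, from left to right, this step is a loss of carbon dioxide from a dioxazolone to an isocyanate (the Lossen type).

B: What does the drawing hold?

A: The reactant has a five-membered ring of O3, N9, C4, O7 and C6. C6 carries the oxygen outside the ring, and C4 carries the fluorinated aryl ring through C2. In the products, C2 is bonded to N9, C4 keeps O7, and C6 keeps O3.

B: So the aryl carbon C2 changes partner, from C4 to N9. How high is the saddle point of this step? And how far does that number move with the kind of energy, the level and the medium?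

A: Start from one convention: the level is ωB97M-V/def2-TZVP//B3LYP-D3(BJ)/def2-SVP in the gas phase and the energies are given in electronic energy, unless something else is named; a barrier is counted from the reactant at its lowest located minimum. On that convention the step has a barrier of 43.2 kcal/mol in electronic energy above the reactant at its lowest located minimum at ωB97M-V/def2-TZVP//B3LYP-D3(BJ)/def2-SVP in the gas phase.

B: And with the zero-point energy included?

A: Then the step shows a barrier of 40.1 kcal/mol in electronic energy with zero-point energy above the reactant at its lowest located minimum at ωB97M-V/def2-TZVP//B3LYP-D3(BJ)/def2-SVP in the gas phase.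

B: What exactly is the enthalpy of activation?

A: The enthalpy of activation is the enthalpy of the saddle point minus the enthalpy of the reactant. Here the calculation finds a barrier of 40.8 kcal/mol in enthalpy above the reactant at its lowest located minimum at ωB97M-V/def2-TZVP//B3LYP-D3(BJ)/def2-SVP in the gas phase.

B: Where does the harmonic treatment place the barrier?

A: That treatment yields a barrier of 38.9 kcal/mol in free energy (harmonic, 1 atm) above the reactant at its lowest located minimum at ωB97M-V/def2-TZVP//B3LYP-D3(BJ)/def2-SVP in the gas phase.

B: And if the low modes get their own treatment?

A: The step then has a barrier of 39.3 kcal/mol in free energy (low modes after Grimme, 1 atm) above the reactant at its lowest located minimum at ωB97M-V/def2-TZVP//B3LYP-D3(BJ)/def2-SVP in the gas phase.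

B: What does the standard state do to each of those?

A: The harmonic case comes to a barrier of 38.9 kcal/mol in free energy (harmonic, 1 M) above the reactant at its lowest located minimum at ωB97M-V/def2-TZVP//B3LYP-D3(BJ)/def2-SVP in the gas phase. The other case comes to a barrier of 39.3 kcal/mol in free energy (low modes after Grimme, 1 M) above the reactant at its lowest located minimum at ωB97M-V/def2-TZVP//B3LYP-D3(BJ)/def2-SVP in the gas phase.

B: Keep the structures and change the level. What then?

A: Keeping the structures of the saddle point and of the minima on both sides as B3LYP-D3(BJ)/def2-SVP gave them, the barrier in electronic energy above the reactant at its lowest located minimum in the gas phase is 40.4 kcal/mol at B3LYP-D3(BJ)/def2-SVP, 39.8 kcal/mol at B3LYP-D3(BJ)/6-31G(d), 36.2 kcal/mol at B3LYP-D3(BJ)/def2-TZVP, 43.8 kcal/mol at ωB97X-D/def2-TZVP and 43.2 kcal/mol at ωB97M-V/def2-TZVP.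

B: How does each compare with the level of the geometry itself?

A: In electronic energy in the gas phase, the change from B3LYP-D3(BJ)/def2-SVP to B3LYP-D3(BJ)/6-31G(d)//B3LYP-D3(BJ)/def2-SVP moves the barrier, counted from the reactant at its lowest located minimum, by 0.6 kcal/mol, which counts as about the same. In electronic energy in the gas phase, the change from B3LYP-D3(BJ)/def2-SVP to B3LYP-D3(BJ)/def2-TZVP//B3LYP-D3(BJ)/def2-SVP lowers the barrier, counted from the reactant at its lowest located minimum, by 4.2 kcal/mol. In electronic energy in the gas phase, the change from B3LYP-D3(BJ)/def2-SVP to ωB97X-D/def2-TZVP//B3LYP-D3(BJ)/def2-SVP raises the barrier, counted from the reactant at its lowest located minimum, by 3.4 kcal/mol.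

B: And the continuum models?

A: Going from the gas phase to a conductor-like polarizable continuum model of acetonitrile at B3LYP-D3(BJ)/def2-SVP, in electronic energy, moves the barrier, counted from the reactant at its lowest located minimum, by 0.1 kcal/mol, which counts as about the same, and going from the gas phase to the SMD (solvation model based on density) continuum model of acetonitrile at B3LYP-D3(BJ)/def2-SVP, in electronic energy, moves the barrier, counted from the reactant at its lowest located minimum, by 0.1 kcal/mol, which counts as about the same. Next, going from the gas phase to a conductor-like polarizable continuum model of toluene at B3LYP-D3(BJ)/def2-SVP, in electronic energy, moves the barrier, counted from the reactant at its lowest located minimum, by 0.1 kcal/mol, which counts as about the same, and going from the gas phase to the SMD (solvation model based on density) continuum model of toluene at B3LYP-D3(BJ)/def2-SVP, in electronic energy, moves the barrier, counted from the reactant at its lowest located minimum, by 0.2 kcal/mol, which counts as about the same.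

B: Where does the step lead?

A: The path has a reaction energy in electronic energy between the minima at the two ends of the path at B3LYP-D3(BJ)/def2-SVP in the gas phase that comes to -48.8 kcal/mol. It also has a reaction energy in electronic energy between the minima at the two ends of the path at ωB97M-V/def2-TZVP//B3LYP-D3(BJ)/def2-SVP in the gas phase that comes to -44.3 kcal/mol.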